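`CS(=O)(=O)[N:6]=[N+:1]=[N-:9].C1CC1[CH:4]=[CH2:5]`

I start from the ring in which the bonds change: at the saddle point, the reacting atoms N6, N1, N9, C5 and C4 form a ring of five. The step as drawn is `CS(=O)(=O)[N:6]=[N+:1]=[N-:9].C1CC1[CH:4]=[CH2:5]>>CS(=O)(=O)[N:6]1[N:1]=[N:9][CH2:5][C@H:4]1C1CC1`. As drawn, from left to right, this step is a 1,3-dipolar cycloaddition of an azide to an alkene.

I read the structures. N6 carries the methylsulfonyl group. C4 carries the cyclopropyl ring. Two bonds form: N6-C4 and N9-C5. C4-C5 drops to a single bond. N6-N1 drops to a single bond. In the azide, N1 bears a formal plus charge and N9 a formal minus charge. The product bears no formal charges.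

Now the geometry. The saddle point and the minima on both sides were optimised at B3LYP-D3(BJ)/def2-SVP. Every other level is a single point on these structures. How high is the barrier? How far does the number differ from level to level? What does the dispersion term do to it?

My convention: the level is B3LYP-D3(BJ)/def2-SVP in the gas phase, the energies are given in electronic energy and a barrier is counted from the separated molecules, unless something else is named.

I take the shifts one at a time, each counted from the level of the geometry. From B3LYP-D3(BJ)/def2-SVP to B3LYP/6-31G(d)//B3LYP-D3(BJ)/def2-SVP the barrier, counted from the separated molecules, rises by 6.1 kcal/mol; both barriers are in electronic energy in the gas phase. Now the dispersion term on its own: at B3LYP-D3(BJ)/def2-SVP, in electronic energy, the D3(BJ) dispersion term lowers the barrier, counted from the separated molecules, by 7.8 kcal/mol. I move on to the next single point: from B3LYP-D3(BJ)/def2-SVP to B3LYP-D3(BJ)/def2-TZVP//B3LYP-D3(BJ)/def2-SVP the barrier, counted from the separated molecules, rises by 4.1 kcal/mol; both barriers are in electronic energy in the gas phase. Another one comes next: from B3LYP-D3(BJ)/def2-SVP to PBE0-D3(BJ)/def2-TZVP//B3LYP-D3(BJ)/def2-SVP the barrier, counted from the separated molecules, rises by 3.5 kcal/mol; both barriers are in electronic energy in the gas phase. One more remains: from B3LYP-D3(BJ)/def2-SVP to ωB97X-D/6-311+G(d,p)//B3LYP-D3(BJ)/def2-SVP the barrier, counted from the separated molecules, rises by 5.0 kcal/mol; both barriers are in electronic energy in the gas phase.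

Now I want the barriers themselves, in that same order, with the level of the geometry at the head. One set of structures, the saddle point and the minima on both sides as optimised at B3LYP-D3(BJ)/def2-SVP, gives a barrier in electronic energy above the separated molecules in the gas phase of 10.1 kcal/mol at B3LYP-D3(BJ)/def2-SVP, 16.2 kcal/mol at B3LYP/6-31G(d), 17.9 kcal/mol at B3LYP/def2-SVP, 14.2 kcal/mol at B3LYP-D3(BJ)/def2-TZVP, 13.6 kcal/mol at PBE0-D3(BJ)/def2-TZVP and 15.1 kcal/mol at ωB97X-D/6-311+G(d,p).

I turn to the other end of the path, the product against the two separate reactants. The calculation has a -30.1 kcal/mol reaction energy in electronic energy between the separate, relaxed molecules of the two sides at B3LYP-D3(BJ)/def2-SVP in the gas phase. Next I write down a -22.4 kcal/mol reaction energy in electronic energy between the separate, relaxed molecules of the two sides at B3LYP/6-31G(d)//B3LYP-D3(BJ)/def2-SVP in the gas phase and a -21.2 kcal/mol reaction energy in electronic energy between the separate, relaxed molecules of the two sides at B3LYP/def2-SVP//B3LYP-D3(BJ)/def2-SVP in the gas phase. My list closes with a -21.4 kcal/mol reaction energy in electronic energy between the separate, relaxed molecules of the two sides at B3LYP-D3(BJ)/def2-TZVP//B3LYP-D3(BJ)/def2-SVP in the gas phase, a -30.4 kcal/mol reaction energy in electronic energy between the separate, relaxed molecules of the two sides at PBE0-D3(BJ)/def2-TZVP//B3LYP-D3(BJ)/def2-SVP in the gas phase and a -33.2 kcal/mol reaction energy in electronic energy between the separate, relaxed molecules of the two sides at ωB97X-D/6-311+G(d,p)//B3LYP-D3(BJ)/def2-SVP in the gas phase.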